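`O=[N+]([O-])c1cccc([C@H:2]([CH:6]=[CH2:7])[S:3][C:9]#[N:8])c1`

I begin with the drawing. C2 carries the aryl ring, with the nitro group in the meta position, plus a hydrogen, the vinyl carbon C6 and the sulfur S3. S3 carries the cyano group, with C9 triple-bonded to N8. C7 is the methylene end of the alkene C6-C7. I write the step as drawn: `O=[N+]([O-])c1cccc([C@H:2]([CH:6]=[CH2:7])[S:3][C:9]#[N:8])c1>>O=[N+]([O-])c1cccc(/[CH:2]=[CH:6]\[CH2:7][N:8]=[C:9]=[S:3])c1`.

As drawn, from left to right, this step is a [3,3]-sigmatropic rearrangement of an allylic cyanate or thiocyanate to an isocyanate or isothiocyanate.

I read the changes off the two sides. N8-C7 forms. S3-C2 breaks. C2-C6 rises to a double bond. C6-C7 drops to a single bond. S3-C9 rises to a double bond. N8-C9 drops from a triple to a double bond. At the transition state the reacting atoms form a ring of six atoms.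

Now the forecast. It expected the thiocyanate unit to make the six-membered transition state easy to reach compared with all-carbon shifts. The forecaster judged isothiocyanates to be intrinsically more stable than thiocyanates. It reasoned that conjugation of the new double bond with the ring would help. It expected the cis alkene to cost something against the trans isomer. It concluded that the step should run clearly downhill.

I need numbers now. Energies are given in electronic energy at ωB97M-V/def2-TZVP//B3LYP-D3(BJ)/def2-SVP in the gas phase and a barrier is counted from the reactant at its lowest located minimum, unless something else is named. I go to the top of the climb, where the calculation gives a barrier of 26.2 kcal/mol at ωB97M-V/def2-TZVP//B3LYP-D3(BJ)/def2-SVP in the gas phase, in electronic energy, above the reactant at its lowest located minimum. The blind forecast of 26.0 kcal/mol for the barrier in electronic energy above the reactant at its lowest located minimum at ωB97M-V/def2-TZVP//B3LYP-D3(BJ)/def2-SVP in the gas phase proved 0.2 kcal/mol too low, which counts as a hit.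

Next I go through the kinds of energy, one at a time. Adding the vibrational ground state, I get a barrier of 26.2 kcal/mol at ωB97M-V/def2-TZVP//B3LYP-D3(BJ)/def2-SVP in the gas phase, in electronic energy with zero-point energy, above the reactant at its lowest located minimum. Enthalpy brings a barrier of 25.7 kcal/mol at ωB97M-V/def2-TZVP//B3LYP-D3(BJ)/def2-SVP in the gas phase, in enthalpy, above the reactant at its lowest located minimum. Free energy comes next, and I write down a barrier of 27.1 kcal/mol at ωB97M-V/def2-TZVP//B3LYP-D3(BJ)/def2-SVP in the gas phase, in free energy (harmonic, 1 atm), above the reactant at its lowest located minimum.

The treatment of low modes after Grimme gives each vibration an entropy between that of a harmonic oscillator and that of a free rotor, the softer the vibration the closer to the rotor, while zero-point energy and enthalpy stay harmonic. That treatment, with the standard state switched, yields a barrier of 26.8 kcal/mol at ωB97M-V/def2-TZVP//B3LYP-D3(BJ)/def2-SVP in the gas phase, in free energy (low modes after Grimme, 1 M), above the reactant at its lowest located minimum.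

Now I keep the geometries and swap the method. The barrier in electronic energy above the reactant at its lowest located minimum in the gas phase, always with the saddle point and the minima on both sides as optimised at B3LYP-D3(BJ)/def2-SVP, comes to 15.7 kcal/mol at B3LYP-D3(BJ)/def2-SVP, 23.7 kcal/mol at M06-2X/6-31G(d), 24.1 kcal/mol at ωB97X-D/6-311+G(d,p) and 26.2 kcal/mol at ωB97M-V/def2-TZVP.

Two media remain. First, going from the gas phase to the SMD (solvation model based on density) continuum model of toluene at B3LYP-D3(BJ)/def2-SVP, in electronic energy, lowers the barrier, counted from the reactant at its lowest located minimum, by 1.3 kcal/mol. Second, going from the gas phase to the SMD (solvation model based on density) continuum model of acetonitrile at B3LYP-D3(BJ)/def2-SVP, in electronic energy, lowers the barrier, counted from the reactant at its lowest located minimum, by 1.5 kcal/mol.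

That leaves where the step leads. The path has a reaction energy of -6.3 kcal/mol at ωB97M-V/def2-TZVP//B3LYP-D3(BJ)/def2-SVP in the gas phase, in electronic energy, between the minima at the two ends of the path. The blind forecast of -14.0 kcal/mol for the reaction energy in electronic energy between the reactant and the product, each at its lowest located minimum at ωB97M-V/def2-TZVP//B3LYP-D3(BJ)/def2-SVP in the gas phase proved 8.1 kcal/mol too low.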